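`C[C:6]#[N+:3][O-:2].CC(=O)/[CH:9]=[CH:1]/N(C)C`

Let us start with the ring, and you can trace it with a finger. Five atoms take part: C1, O2, N3, C6 and C9. Three of them, O2, N3 and C6, come from one molecule, `C[C:6]#[N+:3][O-:2]`, where C6 carries a methyl group and is drawn with a triple bond to N3, and N3 bears the positive formal charge beside the negative one on O2. The other two, C9 and C1, are the ends of the drawn double bond in `CC(=O)/[CH:9]=[CH:1]/N(C)C`. Which groups do they carry? C9 holds the acetyl group, C1 the dimethylamino group.

Now look at the product, `CC(=O)[C@@H:9]1[C:6](C)=[N:3][O:2][C@H:1]1N(C)C`. Two bonds form. C6-C9 is a new bond between two carbons. O2-C1 is a new bond between oxygen and carbon. As drawn, C6-N3 drops to a double bond and C9-C1 drops to a single bond. The drawn product ring has five members, and the acetyl and dimethylamino groups stand on neighbouring ring carbons.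

What is open? Write the questions down. Do the two new bonds change together or one after the other? Where on the path does the transition state lie? How high is the barrier, and where do the atoms stand at the product end?

Two conventions come before any value. On bonding, the charges are IAO charges and the bond orders are of Wiberg's kind, in the IAO basis. On energy, energies are given in electronic energy at B3LYP-D3(BJ)/def2-SVP in the gas phase, unless something else is named, and a barrier is counted from the complex of the two partners.

Take the sequence of the two new bonds as your opening question. The calculation finds that along the path C6-C9 changes before O2-C1.

Next, where is the top of the hill? In the computed path, the transition state comes at 27% of the stretch of the path in which the bonds change. How high is it? The optimised saddle point stands for a barrier in electronic energy above the complex of the two partners at B3LYP-D3(BJ)/def2-SVP in the gas phase that comes to 15.1 kcal/mol. Right beside it belongs the second value on the same geometry, a barrier in electronic energy above the complex of the two partners at ωB97M-V/def2-TZVP//B3LYP-D3(BJ)/def2-SVP in the gas phase that comes to 17.2 kcal/mol.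

Now walk past the top toward the product. What is there to look at in the molecule? Keep your eye on the two contacts that close the ring, carbon to carbon on the acetyl side, oxygen to carbon on the dimethylamino side, and read length and bond order for each. Near the middle of the walk, at 49% of the stretch of the path in which the bonds change the electronic energy at B3LYP-D3(BJ)/def2-SVP in the gas phase is 8.0 kcal/mol above the complex of the two partners, with C6-C9 at 1.82 Å (bond order 0.68), O2-C1 at 2.28 Å (0.31).

Compare the two entries yourself, contact against contact; that is your work, not mine. Then turn to the other end of the walk. What do you want to know there? Again the same two distances and the same two bond orders, and also where the energy stands relative to the complex you started from. Close to the product end, at 99% of that stretch the energy is -16.9 kcal/mol, with C6-C9 at 1.53 Å (bond order 0.94), O2-C1 at 1.59 Å (0.77).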